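`N#Cc1cccc([C:2](=[CH:6]/[CH:1]=[CH2:3])/[CH:4]=[CH:9]\[CH3:10])c1`

A cyanophenyl group sits on C2, the carbon at the middle of an open chain of seven carbons, in the reaction `N#Cc1cccc([C:2](=[CH:6]/[CH:1]=[CH2:3])/[CH:4]=[CH:9]\[CH3:10])c1>>N#Cc1cccc([C:2](/[CH:6]=[CH:1]\[CH3:3])=[CH:4]/[CH:9]=[CH2:10])c1`. The step drawn here, read from left to right, is a [1,7]-sigmatropic hydrogen shift. In the reactant the chain starts at C10, a methyl carbon that bears H10 and two further hydrogens. C10 is joined to C9, C9 is double-bonded to C4, and C4 is joined to C2. C2 is double-bonded to C6, C6 is joined to C1, and C1 is double-bonded to C3, a methylene end. Three double bonds thus alternate with two single bonds, C4-C2 and C6-C1. C9, C4, C6 and C1 each bear one hydrogen and no substituent, and C2 bears the aryl ring as its one group beyond the chain. The two carbons that exchange H10, C10 and C3, stand at opposite ends of the chain, and neither carries a substituent. On the aryl ring the cyano group stands meta to the ring carbon that bears C2. In the step, the H10-C10 bond breaks and the H10-C3 bond forms. C1-C3 drops to a single bond, C6-C1 rises to a double bond, C2-C6 drops to a single bond, C4-C2 rises to a double bond, C9-C4 drops to a single bond and C10-C9 rises to a double bond. The product bears a methyl group at C3 and a methylene end at C10, and its new double bonds are C6-C1, C4-C2 and C10-C9. Its plain structure is identical with that of the reactant. Counted from the reactant at its lowest located minimum: electronic energies, gas phase, geometries from B3LYP-D3(BJ)/def2-SVP throughout. From M06-2X/def2-TZVP to ωB97M-V/def2-TZVP this step's barrier goes from 25.6 kcal/mol to 27.2 kcal/mol: by +1.6 kcal/mol. For that change the class's median is +1.4 kcal/mol over 151 steps computed alike; eight of ten lie between +1.0 kcal/mol and +1.9 kcal/mol; this step lies inside that span. In eight of ten or more of these steps the class's median, added to the barrier at M06-2X/def2-TZVP, gave the barrier at ωB97M-V/def2-TZVP to within 0.5 kcal/mol: on a next step of the class computed alike allow for that much. For this step too the sum came within the allowance: 27.0 kcal/mol, 0.2 kcal/mol from its barrier at ωB97M-V/def2-TZVP.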